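`c1ccc(-[c:2]2[n:1][cH:8][cH:11][n:4][n:9]2)cc1.C[Se][CH:3]=[CH2:6]`

Note to self: start with what sits where. The ring carries its phenyl group on C2, and C2 stands between N1 and N9. Opposite it, C11 carries a hydrogen and has C8 and N4 as neighbours. On the alkene, the methylseleno group sits on C3, and C6 is the bare methylene end. The reaction as drawn: `c1ccc(-[c:2]2[n:1][cH:8][cH:11][n:4][n:9]2)cc1.C[Se][CH:3]=[CH2:6]>>C[Se][C@@H:3]1[C@H:11]2[CH:8]=[N:1][C@:2](c3ccccc3)([N:9]=[N:4]2)[CH2:6]1`. The step drawn here, read from left to right, is a Diels-Alder reaction of an azine with an alkene.

Two new bonds form, C2-C6 and C11-C3, tying the alkene across the ring. In the product, N9-N4 and N1-C8 are drawn as double bonds, and C6-C3 drops to a single bond.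

How high should the barrier be? The forecaster reasoned that the three ring nitrogens would lower the unoccupied orbital of the ring. It also expected the selenium group to raise the occupied pi orbital of the alkene. The orbital gap should then be fairly small. Selenium should still donate less than an amine nitrogen would. The forecaster concluded that the barrier should lie below that of a benzene-like diene and above that of an amine-bearing partner.

For the energy of the whole step, the forecaster reasoned that two new carbon-carbon sigma bonds should outweigh the lost alkene pi bond and the lost stabilisation of the ring. It expected a clearly downhill step, though less downhill than an all-carbon case because the azo unit would be a poor bonding partner.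

Now the convention: energies are given in electronic energy at ωB97M-V/def2-TZVP//B3LYP-D3(BJ)/def2-SVP in the gas phase, unless something else is named, and a barrier is counted from the separated molecules. The saddle point comes with a 20.8 kcal/mol barrier in electronic energy above the separated molecules at ωB97M-V/def2-TZVP//B3LYP-D3(BJ)/def2-SVP in the gas phase. The blind forecast of 22.0 kcal/mol for the barrier in electronic energy above the separated molecules at ωB97M-V/def2-TZVP//B3LYP-D3(BJ)/def2-SVP in the gas phase came out 1.2 kcal/mol too high, which counts as a hit.

The two partners can also settle into a complex, a minimum of its own at the reactant end of the path. The same saddle point then carries a 27.1 kcal/mol barrier in electronic energy above the complex of the two partners at ωB97M-V/def2-TZVP//B3LYP-D3(BJ)/def2-SVP in the gas phase. How far apart do the two zeros lie? Counted from the complex of the two partners the barrier in electronic energy at B3LYP-D3(BJ)/def2-SVP in the gas phase is 8.7 kcal/mol higher than counted from the separated molecules. Keep basis-set superposition in mind: with a double-zeta basis, partners that sit close use each other's basis functions, so the complex and the saddle point both come out a few kcal/mol too low relative to the separated molecules.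

Next question: what happens to this saddle point when the method changes and the geometries stay put?

Keeping the structures of the saddle point and of the minima on both sides as B3LYP-D3(BJ)/def2-SVP gave them, the barrier in electronic energy above the separated molecules in the gas phase is 18.0 kcal/mol at B3LYP-D3(BJ)/def2-SVP, 21.8 kcal/mol at B3LYP-D3(BJ)/def2-TZVP, 17.7 kcal/mol at M06-2X/6-31G(d), 14.1 kcal/mol at PBE0-D3(BJ)/def2-SVP and 20.8 kcal/mol at ωB97M-V/def2-TZVP. One at a time now, in electronic energy in the gas phase, the change from B3LYP-D3(BJ)/def2-SVP to B3LYP-D3(BJ)/def2-TZVP//B3LYP-D3(BJ)/def2-SVP raises the barrier, counted from the separated molecules, by 3.8 kcal/mol. Next, in electronic energy in the gas phase, the change from B3LYP-D3(BJ)/def2-SVP to M06-2X/6-31G(d)//B3LYP-D3(BJ)/def2-SVP moves the barrier, counted from the separated molecules, by 0.3 kcal/mol, which counts as about the same. Last, in electronic energy in the gas phase, the change from B3LYP-D3(BJ)/def2-SVP to PBE0-D3(BJ)/def2-SVP//B3LYP-D3(BJ)/def2-SVP lowers the barrier, counted from the separated molecules, by 3.9 kcal/mol.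

That leaves where the step leads. The path has a -8.8 kcal/mol reaction energy in electronic energy between the minima at the two ends of the path at ωB97M-V/def2-TZVP//B3LYP-D3(BJ)/def2-SVP in the gas phase. It also has a -1.2 kcal/mol reaction energy in electronic energy between the minima at the two ends of the path at B3LYP-D3(BJ)/def2-SVP in the gas phase. The step shows a -15.1 kcal/mol reaction energy in electronic energy between the separate, relaxed molecules of the two sides at ωB97M-V/def2-TZVP//B3LYP-D3(BJ)/def2-SVP in the gas phase. The blind forecast of -18.0 kcal/mol for the reaction energy in electronic energy between the separate, relaxed molecules of the two sides at ωB97M-V/def2-TZVP//B3LYP-D3(BJ)/def2-SVP in the gas phase came out 2.9 kcal/mol too low.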